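I start with what is drawn. The diene is `Br/[CH:2]=[CH:1]/[CH:4]=[CH2:6]`. Bromine sits on C2, one terminus. C6, the other terminus, is a plain methylene end. The partner is `O=C(C(F)(F)F)[CH:5]=[CH2:9]`. C5 carries the ketone group, and the trifluoromethyl group hangs on that carbonyl carbon. C9 is an unsubstituted methylene end.

Now the bonds. C6-C5 forms. C2-C9 forms. C4-C1 rises to a double bond. C6-C4, C1-C2 and C5-C9 each drop to a single bond. The product is a six-membered carbocycle, `O=C([C@H]1CC=C[C@@H](Br)C1)C(F)(F)F`. At the saddle point the reacting atoms form a ring of six, endo, with the diene s-cis.

What would one say about the energies from the structures alone? The forecaster reasoned that the ketone, drained further by the trifluoromethyl group, should pull down the empty orbital of the alkene. It thought the bromine would leave the diene about as nucleophilic as the parent. The barrier was therefore expected to lie below that of an unactivated pair. For the reaction energy the forecaster argued that two pi bonds would be traded for two sigma bonds in an unstressed ring, so a strongly negative value was expected.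

I need a convention before any energy: unless something else is named, an energy here is an electronic energy at ωB97M-V/def2-TZVP on geometries from B3LYP-D3(BJ)/def2-SVP in the gas phase, and a barrier is counted from the separated molecules. For this saddle point I get a barrier of 13.7 kcal/mol in electronic energy above the separated molecules at ωB97M-V/def2-TZVP//B3LYP-D3(BJ)/def2-SVP in the gas phase. The blind forecast of 19.0 kcal/mol for the barrier in electronic energy above the separated molecules at ωB97M-V/def2-TZVP//B3LYP-D3(BJ)/def2-SVP in the gas phase came out 5.3 kcal/mol too high. The product side comes with a reaction energy of -47.8 kcal/mol in electronic energy between the separate, relaxed molecules of the two sides at ωB97M-V/def2-TZVP//B3LYP-D3(BJ)/def2-SVP in the gas phase. On that quantity, the blind forecast of -40.0 kcal/mol for the reaction energy in electronic energy between the separate, relaxed molecules of the two sides at ωB97M-V/def2-TZVP//B3LYP-D3(BJ)/def2-SVP in the gas phase came out 7.8 kcal/mol too high.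

Next question: from where do I count? There is a second starting point to try. The same saddle point then has a barrier of 16.2 kcal/mol in electronic energy above the complex of the two partners at ωB97M-V/def2-TZVP//B3LYP-D3(BJ)/def2-SVP in the gas phase. With the geometry's own method, counted from the complex of the two partners the barrier in electronic energy at B3LYP-D3(BJ)/def2-SVP in the gas phase is 4.9 kcal/mol higher than counted from the separated molecules. One caution: in a basis of this size each partner borrows the other's basis functions once the two are close, which lowers the complex and the transition state by a few kcal/mol against the separated molecules (basis-set superposition).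

Now I keep the geometries and swap the method. Side by side, on the geometries optimised at B3LYP-D3(BJ)/def2-SVP, the saddle point's and those of the minima on both sides, the barrier in electronic energy above the separated molecules in the gas phase comes to 6.6 kcal/mol at B3LYP-D3(BJ)/def2-SVP, 17.2 kcal/mol at B3LYP/6-31G(d), 9.3 kcal/mol at M06-2X/6-31G(d), 15.3 kcal/mol at ωB97X-D/def2-TZVP and 13.7 kcal/mol at ωB97M-V/def2-TZVP. I take the shifts one at a time. To begin, going from B3LYP-D3(BJ)/def2-SVP to M06-2X/6-31G(d)//B3LYP-D3(BJ)/def2-SVP, in electronic energy in the gas phase, raises the barrier, counted from the separated molecules, by 2.7 kcal/mol. Then going from B3LYP-D3(BJ)/def2-SVP to ωB97X-D/def2-TZVP//B3LYP-D3(BJ)/def2-SVP, in electronic energy in the gas phase, raises the barrier, counted from the separated molecules, by 8.7 kcal/mol. Finally, going from B3LYP-D3(BJ)/def2-SVP to B3LYP/6-31G(d)//B3LYP-D3(BJ)/def2-SVP, in electronic energy in the gas phase, raises the barrier, counted from the separated molecules, by 10.7 kcal/mol.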